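Two bonds have to be made in `C/[N:9]=[N+:5](\C)[N-:7]c1ccccc1.FC(F)(F)[C:4]#[CH:1]>>C[N:9]1[N:5](C)[N:7](c2ccccc2)[C:4](C(F)(F)F)=[CH:1]1`: N9-C1 and N7-C4. No bond breaks as drawn. What the drawing does demand is that N9-N5 drops to a single bond and that C1-C4 drops to a double bond.

As drawn, from left to right, this step is a 1,3-dipolar cycloaddition of an azimine to an alkyne.

A careful reader checks that drawing atom by atom. In `C/[N:9]=[N+:5](\C)[N-:7]c1ccccc1` the chain of three nitrogens runs N9, N5, N7: N9 and N5 each carry a methyl group, N7 carries the phenyl ring, N5 bears a formal plus charge and N7 a formal minus charge. In `[CH:1]#[C:4]C(F)(F)F` C4 carries the trifluoromethyl group and C1 carries a hydrogen. So the new bonds join the two ends of the nitrogen chain to the two alkyne carbons: N9 to the carbon with the hydrogen, N7 to the carbon with the trifluoromethyl group. The drawn product `CN1C=C(C(F)(F)F)N(c2ccccc2)N1C` has a five-membered ring, with three nitrogens in a row and two carbons.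

The drawing leaves the path open, and four things have to be known. How high is the barrier? Where along the path does the transition state lie? Do the two new bonds change together or one after the other? And does the path run through in one go, or does it stop somewhere on the way?

Answers need numbers, and numbers need their terms fixed. What follows is electronic energy at B3LYP-D3(BJ)/def2-SVP in the gas phase wherever nothing else is named, with each barrier counted from the complex of the two partners. Bond orders are Wiberg bond orders in the IAO basis and charges are IAO charges.

The pairs to watch are N9 with C1 and N7 with C4. A point near the reactant end of the stretch shows where they stand. At 2% of the stretch of the path in which the bonds change the electronic energy at B3LYP-D3(BJ)/def2-SVP in the gas phase is 8.8 kcal/mol above the complex of the two partners, with N9-C1 at 2.50 Å (bond order 0.08), N7-C4 at 2.72 Å (0.06).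

A sceptic goes next to the top of the climb. Where on the path is it? The transition state lies at 43% of the stretch of the path in which the bonds change. How is that position to be read? Judged by how far the bond changes have come, the transition state is early. And how high does the top stand? The calculation gives a barrier in electronic energy above the complex of the two partners at B3LYP-D3(BJ)/def2-SVP in the gas phase that comes to 14.0 kcal/mol, and beside it a barrier in electronic energy above the complex of the two partners at ωB97M-V/def2-TZVP//B3LYP-D3(BJ)/def2-SVP in the gas phase that comes to 16.1 kcal/mol.

The third question needs each new bond tracked on its own. N9-C1 is half changed at 52% of the stretch of the path in which the bonds change. For the other new bond, N7-C4 is half changed at 68% of that stretch.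

The fourth question concerns the shape of the whole profile. The path runs in one stage.

The same two pairs of atoms deserve one more look, on the other side of the top. At 75% of the stretch of the path in which the bonds change the electronic energy at B3LYP-D3(BJ)/def2-SVP in the gas phase is 1.1 kcal/mol below the complex of the two partners, with N9-C1 at 1.52 Å (bond order 0.96), N7-C4 at 2.04 Å (0.61). At 75% of that stretch the path is not yet at its end: the energy there lies 59.2 kcal/mol above the minimum at the product end of the path. The step has a reaction energy in electronic energy between the minima at the two ends of the path at B3LYP-D3(BJ)/def2-SVP in the gas phase that comes to -60.3 kcal/mol.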